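The forecaster saw the structures and the bonds that change, and it saw no number of the calculation. The reaction as drawn is `CC(=O)[C:1]#[N+:7][N-:3]C.COC[C:8]#[CH:2]>>COC[c:8]1[n:3](C)[n:7][c:1](C(C)=O)[cH:2]1`.

The step drawn here, read from left to right, is a 1,3-dipolar cycloaddition of a nitrile imine to an alkyne.

Partner A is `C[N-:3][N+:7]#[C:1]C(C)=O`, which bears C1, N3 and N7, and partner B is `[CH:2]#[C:8]COC`, which bears C2 and C8. C1 bears the acetyl group and N3 the methyl group. C8 bears the methoxymethyl group and C2 its hydrogen. N7 stands between C1 and N3. Two bonds form, C1-C2 and N3-C8, and they close a ring of five atoms.

What would one forecast from these structures alone? The forecaster reasoned that the acetyl group would pull electron density from C1. It reasoned that this would make C1 the electrophilic end of the dipole. It expected the filled orbital of the alkyne to have its larger lobe at C2. It expected a shorter C1-C2 and a longer N3-C8 at the transition state.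

How far along the path should the saddle point lie? The forecaster reasoned that a reactive dipole and a strongly exergonic ring closure would make the transition state early. It expected the free-energy barrier to be an electronic part plus the cost of bringing two molecules together.

How long are the new bonds at the saddle point? The optimised structure has a C1-C2 distance of 2.30 Å at the transition state. The forecast of 2.25 Å for C1-C2 is 0.05 Å shorter than the calculated value and counts as a hit. At the nitrogen end the calculation has an N3-C8 distance of 2.62 Å. The forecast of 2.50 Å for N3-C8 is 0.12 Å shorter than the calculated value and counts as a hit. The finished ring has a C1-C2 distance of 1.42 Å at the product end of the path and an N3-C8 distance of 1.37 Å.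

How far have the bonds come at that point? For this question, charges are IAO charges and bond orders are Wiberg bond orders in the IAO basis, at B3LYP-D3(BJ)/def2-SVP. The new bonds stand at a bond order of 0.19 for C1-C2 at the transition state and a bond order of 0.11 for N3-C8. Of the bonds already drawn in the partners, the saddle point has a bond order of 1.55 for N7-N3, a bond order of 1.97 for C1-N7 and a bond order of 2.69 for C2-C8. C1-C2 has covered 15% of the way to its product bond order, and N3-C8 has covered 9% of the way to its product bond order. The two forming bonds have made 12% of their change in bond order on average. The blind forecast that the transition state would be early holds: the saddle point is early.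

How does the path run from end to end? Along the path the bonds change in one stage, and along the path C1-C2 changes before N3-C8.

Which pair of frontier orbitals stands nearer in energy? The gap from the HOMO of partner A to the LUMO of partner B at B3LYP-D3(BJ)/def2-SVP, 7.1 eV, is larger than the gap from the HOMO of partner B to the LUMO of partner A at B3LYP-D3(BJ)/def2-SVP, 5.8 eV.

What does reaching the saddle point cost each partner? For the energies, the setting, unless another is named: free energy (harmonic, 1 atm), ωB97M-V/def2-TZVP//B3LYP-D3(BJ)/def2-SVP, the gas phase, with a barrier measured from the separated molecules. The electronic distortion energy of partner A at B3LYP-D3(BJ)/def2-SVP in the gas phase, 11.2 kcal/mol, is larger than that of partner B, 2.1 kcal/mol. Against these costs stands an electronic interaction energy of -14.7 kcal/mol between the two distorted partners at the transition state at B3LYP-D3(BJ)/def2-SVP in the gas phase. Across the whole step the calculation has a reaction energy that comes to -97.6 kcal/mol in free energy (harmonic, 1 atm) between the separate, relaxed molecules of the two sides at ωB97M-V/def2-TZVP//B3LYP-D3(BJ)/def2-SVP in the gas phase.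

How high is the climb itself? One set of structures, the saddle point and the minima on both sides as optimised at B3LYP-D3(BJ)/def2-SVP, gives a barrier in free energy (harmonic, 1 atm) above the separated molecules in the gas phase of 11.2 kcal/mol at B3LYP-D3(BJ)/def2-SVP, 15.3 kcal/mol at B3LYP-D3(BJ)/def2-TZVP, 14.9 kcal/mol at PBE0-D3(BJ)/def2-TZVP, 17.2 kcal/mol at ωB97X-D/6-311+G(d,p) and 16.6 kcal/mol at ωB97M-V/def2-TZVP. The blind forecast of 22.0 kcal/mol for the barrier in free energy (harmonic, 1 atm) above the separated molecules at ωB97M-V/def2-TZVP//B3LYP-D3(BJ)/def2-SVP in the gas phase lies 5.4 kcal/mol over the calculated value.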